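Begin at the reactant end of the path, with the structure as drawn, and take nothing on trust: `Clc1cccc(C[S@@H+:6][SiH2-:2])c1`. What can be read off it? The benzene ring carries the chlorine and, meta to it, the methylene group that links the ring to S6. S6 has three neighbours: the methylene carbon, Si2 and H6. It bears the formal plus charge, and Si2, which holds two further hydrogens, bears the formal minus charge.

The whole step is drawn as `Clc1cccc(C[S@@H+:6][SiH2-:2])c1>>Clc1cccc(C[S:6][SiH3:2])c1`. As drawn, from left to right, this step is a shift of a hydrogen from sulfur to silicon in the Lewis adduct of a silylene with a single thiol molecule, the second half of the insertion into the S-H bond, computed in the gas phase. As drawn, Si2-H6 forms and S6-H6 breaks. Count the neighbours on the right-hand side: S6 has two, the methylene carbon and Si2, while Si2 has four, namely S6, the former H6 and its two other hydrogens. Both formal charges are gone there. S6 and Si2 are joined on both sides of the arrow, and the ring with its chlorine is drawn alike on both sides. H6 is the one named atom that changes partner, which makes it the atom to watch.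

A drawing carries no energies and gives no distances. Everything beyond this comes from the calculation. Here the level is B3LYP-D3(BJ)/def2-SVP in the gas phase, energies are told in electronic energy and a barrier is measured from the minimum at the reactant end of the path, save where something else is named. For the bonds, the bond orders are of Wiberg's kind, in the IAO basis and the charges are IAO charges.

Where does H6 stand between S6 and Si2 on the climb? The point at 26% of the stretch of the path in which the bonds change has an electronic energy at B3LYP-D3(BJ)/def2-SVP in the gas phase of 11.8 kcal/mol above the minimum at the reactant end of the path, with 2.00 Å for Si2-H6 (bond order 0.18), 1.40 Å for S6-H6 (0.79).

Now to Si2-H6 and S6-H6 at the saddle point. Where does the transition state lie, judged by their bond orders? The two forming and breaking bonds have made 57% of their change in bond order at the transition state, on average: by that measure (under 40% early, over 60% late) it is central; where it lies on the way, in per cent of the stretch, is another measure.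

And where does it lie in per cent of the stretch? 60% of the stretch of the path in which the bonds change lies before the transition state. Along the path the bonds change in one stage.

How high does the path climb to reach it? The calculation finds a barrier that comes to 14.1 kcal/mol in electronic energy above the minimum at the reactant end of the path at B3LYP-D3(BJ)/def2-SVP in the gas phase. Beside it stands a barrier that comes to 18.2 kcal/mol in electronic energy above the minimum at the reactant end of the path at ωB97M-V/def2-TZVP//B3LYP-D3(BJ)/def2-SVP in the gas phase.

A sceptic still wants to see H6 on the far side of the saddle point. Further along the path, what is left of S6-H6, and what does Si2-H6 amount to? The point at 92% of the stretch of the path in which the bonds change has an electronic energy at B3LYP-D3(BJ)/def2-SVP in the gas phase of 8.7 kcal/mol above the minimum at the reactant end of the path, with 1.51 Å for Si2-H6 (bond order 0.84), 1.98 Å for S6-H6 (0.13).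

At 92% of that stretch the path is not yet at its end: the energy there lies 54.3 kcal/mol above the minimum at the product end of the path. The step as a whole carries a -45.6 kcal/mol reaction energy in electronic energy between the minima at the two ends of the path at B3LYP-D3(BJ)/def2-SVP in the gas phase.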